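In ethene, `C=[CH2:2]`, the labelled carbon C2 bears two hydrogens, one of them H2, and is doubly bonded to the unlabelled methylene end. Its partner, `ON(O)[C:5](O)=[O:6]`, is a carbamic acid with two hydroxyl groups on nitrogen: the carbonyl carbon C5 bears the doubly bonded O6, a hydroxyl group and that dihydroxyamino nitrogen. The step is drawn as `C=[CH2:2].ON(O)[C:5](O)=[O:6]>>C=[CH:2][C:5](O)(N(O)O)[OH:6]`. A class means here the same pattern of bonds that form, break or change their order, between the same elements; its members are steps of two public data sets, computed anew. Read from the labels, the step joins the two molecules at C5 and C2. The bond C5-C2 forms, C2-H2 breaks and O6-H2 forms, so H2 passes from the carbon of ethene to the carbonyl oxygen of the partner. C5-O6 drops to a single bond in the same step. At the saddle point the reacting atoms form a ring of four atoms, in the sequence C2, H2, O6, C5. The hydroxyl group on C5, the nitrogen with its two hydroxyl groups and the methylene end of ethene take part in none of these changes: each stands on the same atom on both sides of the arrow. The product `C=[CH:2][C:5](O)(N(O)O)[OH:6]` is new in its C5-C2 bond and its O6-H2 hydroxyl group: C5 now bears four groups, namely the vinyl group through C2, two hydroxyl groups, one of them holding O6 and H2, and the dihydroxyamino nitrogen, while C2 keeps its double bond to the methylene end and bears one hydrogen. The geometries come from B3LYP-D3(BJ)/def2-SVP; the barriers, electronic energies in the gas phase, count from the separated molecules. This step's barrier is 73.8 kcal/mol at B3LYP/def2-SVP and 68.9 kcal/mol at B3LYP-D3(BJ)/def2-SVP: it moves by -4.9 kcal/mol. Of its class 89 steps are computed alike: for them that move has a median of -4.8 kcal/mol, and eight of ten lie between -6.6 kcal/mol and -3.8 kcal/mol: this step lies inside that span. In eight of ten or more of these steps the class's median, added to the barrier at B3LYP/def2-SVP, gave the barrier at B3LYP-D3(BJ)/def2-SVP to within 1.8 kcal/mol: on a next step of the class computed alike allow for that much. For this step too the sum came within the allowance: 69.0 kcal/mol, 0.1 kcal/mol from its barrier at B3LYP-D3(BJ)/def2-SVP; with nothing added the two barriers lie 4.9 kcal/mol apart; this step is one of the 89 steps counted.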